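What could the forecaster see? It saw the structures, the bonds that change, the level and the medium. It saw no number of the calculation. I start from the same place. I write the step down: `N#Cc1cccc([C@@:10]23[CH:3]=[CH:5][C@@H:1]([CH:11]=[CH:7]2)[CH2:4][CH2:8]3)c1>>N#Cc1cccc(-[c:10]2[cH:3][cH:5][cH:1][cH:11][cH:7]2)c1.[CH2:4]=[CH2:8]`. The step drawn here, read from left to right, is a retro-Diels-Alder loss of an alkene from a bicyclooctadiene to an arene.

Now I read the drawing, atom by atom. C10 is a bridgehead and carries the aryl ring with the cyano group. C1 is the other bridgehead and carries a hydrogen. Three bridges join them. C3 and C5 form one, with a double bond. C7 and C11 form the second, also with a double bond. C4 and C8 form the third, with a single bond. Two bonds break: C10-C8 and C1-C4. C4-C8 rises to a double bond, and those two carbons leave as `C=C`. The six carbons left behind make a new benzene ring. The product is `N#Cc1cccc(-c2ccccc2)c1`, with two rings joined by a single bond.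

Now the forecaster's reasoning, in short. The forecaster expected the new benzene ring to be the strong pull of the step. It reasoned that such a pull should bring the transition state early on the path. The two breaking bonds would then be stretched only moderately beyond ordinary single bonds. The forecaster judged the cyano group too remote to change the barrier much. It expected the pull of the new ring to keep the barrier down. The forecaster thought the aryl group on C10 could stabilize that centre during the break. It expected C10-C8 to be slightly longer than C1-C4 at the transition state.

I leave the forecast there and turn to the calculation. The level is B3LYP-D3(BJ)/def2-TZVP//B3LYP-D3(BJ)/def2-SVP in the gas phase and the energies are given in electronic energy, unless something else is named; a barrier is counted from the minimum at the reactant end of the path. How high is the climb? The calculation gives a barrier of 23.3 kcal/mol in electronic energy above the minimum at the reactant end of the path at B3LYP-D3(BJ)/def2-TZVP//B3LYP-D3(BJ)/def2-SVP in the gas phase. The blind forecast of 33.0 kcal/mol for the barrier in electronic energy above the minimum at the reactant end of the path at B3LYP-D3(BJ)/def2-TZVP//B3LYP-D3(BJ)/def2-SVP in the gas phase came out 9.7 kcal/mol too high. Next I weigh the two ends of the path against each other. The step comes with a -17.5 kcal/mol reaction energy in electronic energy between the minima at the two ends of the path at B3LYP-D3(BJ)/def2-TZVP//B3LYP-D3(BJ)/def2-SVP in the gas phase.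

Now the geometry, one bond at a time. I take C10-C8. The path opens with C10-C8 at 1.59 Å at the reactant end of the path. Then comes C10-C8 at 2.16 Å at the transition state. The forecast of 2.25 Å for C10-C8 came out 0.09 Å too long, which counts as a hit. I take C1-C4 the same way. The path opens with C1-C4 at 1.57 Å at the reactant end of the path. Then comes C1-C4 at 2.02 Å at the transition state. The forecast of 2.18 Å for C1-C4 came out 0.16 Å too long. Side by side, C10-C8 at the transition state, 2.16 Å, is longer than C1-C4, 2.02 Å.

Lengths leave one question open: how far has each bond come? The bond orders are of Wiberg's kind, in the IAO basis and the charges are IAO charges, at B3LYP-D3(BJ)/def2-SVP. I go round the ring of six carbons. Around C10 the ring has a bond order of 1.18 for C10-C3 at the transition state and a bond order of 1.17 for C10-C7. Around C1 it has a bond order of 1.18 for C5-C1 and a bond order of 1.18 for C1-C11. The other two ring bonds carry a bond order of 1.69 for C3-C5 and a bond order of 1.69 for C11-C7. The departing pair carries a bond order of 1.40 for C4-C8. The two breaking bonds carry a bond order of 0.44 for C10-C8 and a bond order of 0.52 for C1-C4. The bond order of C1-C4 at the transition state, 0.52, is larger than that of C10-C8, 0.44.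

I check the two leaving carbons as well. The path opens with C4 with a charge of -0.23 e at the reactant end of the path and C8 with a charge of -0.22 e. Then comes C4 with a charge of -0.27 e at the transition state and C8 with a charge of -0.27 e.

Back to the two breaking bonds. C10-C8 has made 52% of its change in bond order, and C1-C4 has made 45% of its change in bond order. On average the two breaking bonds stand at 49% of their change in bond order. The calculation assigns the step a synchronicity of 0.93 at the transition state. The path runs in one stage. Where on the path does the transition state stand? The blind forecast that the transition state would be early does not hold: the transition state is central. On the same geometries the more reliable ωB97M-V/def2-TZVP gives this step a barrier of 32.9 kcal/mol and a reaction energy of -6.4 kcal/mol.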